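I start from the step as drawn: `CC(C)/[CH:1]=[S+:7]/[O-:4].CC[C:2]#[C:3]C>>CC[C:2]1=[C:3](C)[C@@H:1](C(C)C)[S:7][O:4]1`. C1 carries an isopropyl group and one hydrogen, and it is bonded to S7. S7 carries the formal positive charge. O4 sits on S7 and carries the formal negative charge. On the other molecule, C2 bears an ethyl group and C3 bears a methyl group. C2 and C3 are joined by a triple bond.

The step drawn here, read from left to right, is a 1,3-dipolar cycloaddition of a sulfine (a thiocarbonyl oxide) to an alkyne.

Two bonds must form: C1-C3 and O4-C2. C1-S7 drops to a single bond. C2 and C3 are joined by a double bond in the product. The product ring has five atoms: C1, C3, C2, O4 and S7.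

How high is the climb? The forecaster reasoned that the sulfine was a soft, polarizable dipole with weak pi bonding. It thought that such a dipole could react with an unactivated alkyne without strong electronic complementarity. The ethyl and methyl groups were expected to resist the new bonds. The isopropyl group on C1 was expected to add to that resistance. The forecaster reasoned that long forming bonds would let the alkyne substituents bend away. It expected a barrier above that of a terminal or activated alkyne, but it thought the push would not be dramatic.

The forecaster also reasoned that two new sigma bonds would replace an alkyne pi bond and a weak carbon-sulfur pi bond. It thought that keeping a ring double bond would help. A weaker sulfur-oxygen bond was expected to temper the gain. It concluded that the step would run downhill.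

Now I fix the convention. Energies are given in electronic energy at ωB97M-V/def2-TZVP//B3LYP-D3(BJ)/def2-SVP in the gas phase, unless something else is named, and a barrier is counted from the separated molecules. The calculation finds a 23.0 kcal/mol barrier in electronic energy above the separated molecules at ωB97M-V/def2-TZVP//B3LYP-D3(BJ)/def2-SVP in the gas phase. The blind forecast of 17.0 kcal/mol for the barrier in electronic energy above the separated molecules at ωB97M-V/def2-TZVP//B3LYP-D3(BJ)/def2-SVP in the gas phase came out 6.0 kcal/mol too low.

I commit to that bare value as my starting point and move through the kinds of energy. Zero-point energy is the vibrational energy that a molecule keeps even at absolute zero. I add that term and write down a 24.3 kcal/mol barrier in electronic energy with zero-point energy above the separated molecules at ωB97M-V/def2-TZVP//B3LYP-D3(BJ)/def2-SVP in the gas phase. Going from electronic energy to electronic energy with zero-point energy at B3LYP-D3(BJ)/def2-SVP in the gas phase raises the barrier, counted from the separated molecules, by 1.3 kcal/mol.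

Enthalpy is my next stop, and it gives a 23.6 kcal/mol barrier in enthalpy above the separated molecules at ωB97M-V/def2-TZVP//B3LYP-D3(BJ)/def2-SVP in the gas phase. Going from electronic energy to enthalpy at B3LYP-D3(BJ)/def2-SVP in the gas phase moves the barrier, counted from the separated molecules, by 0.6 kcal/mol, which counts as about the same.

I take the harmonic treatment and arrive at a 39.5 kcal/mol barrier in free energy (harmonic, 1 atm) above the separated molecules at ωB97M-V/def2-TZVP//B3LYP-D3(BJ)/def2-SVP in the gas phase. Going from electronic energy to free energy (harmonic, 1 atm) at B3LYP-D3(BJ)/def2-SVP in the gas phase raises the barrier, counted from the separated molecules, by 16.5 kcal/mol. The low modes are the next thing I change, and I note a 38.9 kcal/mol barrier in free energy (low modes after Grimme, 1 atm) above the separated molecules at ωB97M-V/def2-TZVP//B3LYP-D3(BJ)/def2-SVP in the gas phase.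

The standard state is my final change. With the harmonic treatment I have a 37.6 kcal/mol barrier in free energy (harmonic, 1 M) above the separated molecules at ωB97M-V/def2-TZVP//B3LYP-D3(BJ)/def2-SVP in the gas phase. With the low modes I have a 37.1 kcal/mol barrier in free energy (low modes after Grimme, 1 M) above the separated molecules at ωB97M-V/def2-TZVP//B3LYP-D3(BJ)/def2-SVP in the gas phase.

Where does the step lead? The step has a -52.3 kcal/mol reaction energy in electronic energy between the separate, relaxed molecules of the two sides at ωB97M-V/def2-TZVP//B3LYP-D3(BJ)/def2-SVP in the gas phase. The blind forecast of -45.0 kcal/mol for the reaction energy in electronic energy between the separate, relaxed molecules of the two sides at ωB97M-V/def2-TZVP//B3LYP-D3(BJ)/def2-SVP in the gas phase came out 7.3 kcal/mol too high. The path has a -44.7 kcal/mol reaction energy in electronic energy between the minima at the two ends of the path at ωB97M-V/def2-TZVP//B3LYP-D3(BJ)/def2-SVP in the gas phase. I also note a -54.0 kcal/mol reaction energy in electronic energy between the minima at the two ends of the path at B3LYP-D3(BJ)/def2-SVP in the gas phase.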